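`c1ccc([C:6]#[N+:5][S-:2])cc1.COC(=O)CC[C:7]#[CH:3]>>COC(=O)CC[c:7]1[c:6](-c2ccccc2)[n:5][s:2][cH:3]1`

`c1ccc([C:6]#[N+:5][S-:2])cc1.FC(F)(F)OC[C:7]#[CH:3]>>FC(F)(F)OC[c:7]1[c:6](-c2ccccc2)[n:5][s:2][cH:3]1`

Read from left to right, both reactions drawn here are of one class: each is a 1,3-dipolar cycloaddition of a nitrile sulfide to an alkyne.

The nitrile sulfide is the same molecule in the (methoxycarbonyl)methyl member and in the trifluoromethoxy member: a chain of C6, N5 and S2, with a phenyl ring on C6, a triple bond between C6 and N5, a formal positive charge on N5 and a formal negative charge on S2. The partner in each member is a terminal alkyne, with a hydrogen on C3 and a methylene carbon on C7. Two bonds form, C6-C7 and S2-C3, and the drawing marks no bond as broken. C6-N5, drawn triple in the nitrile sulfide, and C7-C3, drawn triple in the alkyne, both stand in the new ring of the product.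

The one group changed is the substituent on that methylene carbon. In the (methoxycarbonyl)methyl member it is a further methylene carrying a methyl ester; in the trifluoromethoxy member it is an oxygen carrying a carbon with three fluorines. In each member the group is attached one atom away from C7, and it stands on no reacting atom.

Each product is an isothiazole, a five-membered ring holding one sulfur, one nitrogen and three carbons. S2 stays bonded to N5 in that ring; C6 keeps the phenyl ring, C7 the side chain with the changed group, and C3 its hydrogen.

Two barriers that lie 1.0 kcal/mol or less apart count as too close to call; the zero of both barriers is the separated molecules; the barriers are given in electronic energy, in the gas phase; the energies at both levels rest on the geometries optimised at B3LYP-D3(BJ)/def2-SVP.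

At B3LYP-D3(BJ)/def2-SVP the barrier is 7.3 kcal/mol for the (methoxycarbonyl)methyl member and 6.1 kcal/mol for the trifluoromethoxy member; the gap is 1.2 kcal/mol, and the lower barrier is the trifluoromethoxy member's.

The barriers at ωB97M-V/def2-TZVP are 11.5 kcal/mol for the (methoxycarbonyl)methyl member and 9.7 kcal/mol for the trifluoromethoxy member: the trifluoromethoxy member has the lower barrier, by 1.8 kcal/mol.

The barriers move by +4.2 kcal/mol for the (methoxycarbonyl)methyl member and by +3.6 kcal/mol for the trifluoromethoxy member between B3LYP-D3(BJ)/def2-SVP and ωB97M-V/def2-TZVP: the gap (the trifluoromethoxy member's barrier less the (methoxycarbonyl)methyl member's) goes from -1.2 kcal/mol to -1.8 kcal/mol and so moves by 0.6 kcal/mol.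

For the 343 pairs counted in this class, which 273 reactions make up, a single barrier moves by a median of 3.8 kcal/mol, the gap of a pair by a median of 0.3 kcal/mol, signs left aside; eight of ten gaps stay within 0.7 kcal/mol; of the 116 pairs whose gap is called at B3LYP-D3(BJ)/def2-SVP, the order at ωB97M-V/def2-TZVP is the same in 96, the reverse in none and too close to call in 20; this pair is one of those counted.

Turning to a further pair of the class, the estimate of the gap at ωB97M-V/def2-TZVP is the gap at B3LYP-D3(BJ)/def2-SVP, to within 0.7 kcal/mol in eight cases of ten; against a gap's 0.3 kcal/mol, a barrier's own median move is 3.8 kcal/mol: twice as much or more; none of these numbers says how accurate either level is.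

Worked on this pair: a move of 0.6 kcal/mol, within the allowance of 0.7 kcal/mol; the order of the two holds, with the trifluoromethoxy member the lower at B3LYP-D3(BJ)/def2-SVP as at ωB97M-V/def2-TZVP.

How often such an estimate holds was counted on some computed cases of the class; for further cases it may hold less often.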